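`[CH2:6]=[N+:8]=[N-:2].COC[C:1](C)=[S:9]`

The thiocarbonyl carbon C1 of `COC[C:1](C)=[S:9]`, a thioketone, bears a methyl group and a methoxymethyl group and is double-bonded to S9. The other reactant, diazomethane, `[CH2:6]=[N+:8]=[N-:2]`, has a methylene end at C6, bonded to N8, with N2 at the other end of the chain. The product is `COC[C@:1]1(C)[N:2]=[N:8][CH2:6][S:9]1`. The step drawn here, read from left to right, is a 1,3-dipolar cycloaddition of a diazo compound to a thiocarbonyl group. Diazomethane carries formal charges, positive on N8 and negative on N2, and the product carries none. Two bonds form: C6-S9 joins the methylene carbon to sulfur, and N2-C1 joins the terminal nitrogen to the thiocarbonyl carbon. No atom leaves its partner. C6-N8 drops to a single bond, and S9-C1 drops to a single bond. The ring of five atoms in the product runs C1, N2, N8, C6, S9. C1 holds four different substituents in the product and is drawn as a stereocentre with one configuration. All energies are electronic energies in the gas phase; a reaction energy is the difference between the separate, relaxed molecules of the two sides; the geometries come from B3LYP-D3(BJ)/def2-SVP and stay the same at both levels. This step's reaction energy is -34.5 kcal/mol at M06-2X/def2-TZVP and -37.3 kcal/mol at ωB97M-V/def2-TZVP: the reaction energy shifts by -2.8 kcal/mol. Among the 71 steps counted for this class, the shift has its median at -3.3 kcal/mol; -4.0 kcal/mol to -2.6 kcal/mol holds eight of ten; this step is among those counted and lies inside that span. With a further step of this class in hand, the class's rule gives that step's reaction energy at ωB97M-V/def2-TZVP as the one at M06-2X/def2-TZVP less 3.3 kcal/mol, usually to within 0.7 kcal/mol, as far as that span reaches from the median; that margin is on the change of level alone. For this step the rule yields -34.5 kcal/mol less 3.3 kcal/mol, that is -37.8 kcal/mol, where ωB97M-V/def2-TZVP gives -37.3 kcal/mol; the two values lie 0.5 kcal/mol apart, inside the margin.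

How often such an estimate holds was counted on some computed cases of the class; for further cases it may hold less often.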